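In case A, `[cH:1]1[c:5]2[n:4](-[c:6]3[c:8](cc4c([cH:7]3)C(C)(C)CCC4(C)C)C)[cH:3]nc2cc(C(=O)O)c1`, a benzene ring fused to a six-membered carbon ring with four methyl groups is joined by the single bond N4-C6 to the five-membered ring of a benzimidazole, whose benzene ring carries a carboxylic acid group. In case B, `c1c(n[cH:15][c:9]([c:10]1C)-[c:11]1[cH:16]cnc2[c:13]1[n:12]c(n2[C@@H](C)CCC)CC)OC`, the six-membered ring of an imidazopyridine is joined by the single bond C11-C9 to a pyridine ring with methyl and methoxy groups; the five-membered ring of the imidazopyridine carries an ethyl group and a branched five-carbon group on nitrogen. OrbMol v2 (a neural network potential) produced energies and structures. Each molecule turns about the single bond between its two ring systems, and four ring atoms flank that bond. In each the step is a biaryl-type turn through the plane. Around N4-C6 of case A, C3 bears a hydrogen, C5 belongs to a fused ring, C7 bears a hydrogen and C8 bears a methyl group. Around C11-C9 of case B, C10 bears a methyl group, C15 bears a hydrogen, C13 belongs to a fused ring and C16 bears a hydrogen. The two sets of flanking atoms carry the same kinds of group. The bonds differ in their setting: N4-C6 joins a five-membered ring to a six-membered ring, whereas C11-C9 joins two six-membered rings. Next to C5 stands a ring carbon carrying H1, and next to C13 stands the ring nitrogen N12. At the transition state C5 of case A faces C7 and C3 faces C8. At the saddle point the twist of one ring against the other of case A comes to 0°; it is about 65° at the start and about 70° at the end. At the saddle point, where C5 of case A meets C7, H1···H7 is down to 1.67 Å. Barriers start from the first minimum, in gas-phase electronic energy. The turn crosses an 11.7 kcal/mol barrier for case A. One starting conformer of each molecule was followed. End minus start of case A comes to 0.0 kcal/mol, and the two count as level. The potential approximates ωB97M-V with def2-TZVPD. In the flat form of case B C13 lines up with C15, and C16 with C10. The twist of one ring against the other of case B moves from about 50° through 0° in the transition state to about 50°. Where C13 of case B passes C15, N12···H15 closes to 2.05 Å in the transition state. The path then reaches a saddle point 5.5 kcal/mol above the start for case B. The end minus the start of case B is 0.0 kcal/mol, too little to call one the lower. One saddle point was located per molecule, and more may exist. Set side by side, the two saddle points give one comparison. The barrier of case A is 6.2 kcal/mol higher than that of case B. That comparison spans whole molecules: the fused carbon ring with its four methyl groups and the carboxylic acid group in case A, and the ethyl, five-carbon and methoxy groups in case B. These molecules differ in more than the groups next to the axis.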